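We start at the reactant end of the path, with every bond as drawn: `COC(=O)[N-:1][N+:5](C)=[CH2:6].C=CC[CH:2]=[CH2:7]>>C=CC[C@@H:2]1[CH2:6][N:5](C)[N:1](C(=O)OC)[CH2:7]1`.

The step drawn here, read from left to right, is a 1,3-dipolar cycloaddition of an azomethine imine to an alkene.

Let us read the left side slowly. In `COC(=O)[N-:1][N+:5](C)=[CH2:6]` the chain runs from the methyl ester group through N1, which carries the formal negative charge, to N5, which carries the formal positive charge and a methyl group, and on to C6, a methylene end joined to N5 by a double bond. In `C=CC[CH:2]=[CH2:7]` we have a five-carbon chain with a double bond at each end. The one that reacts here joins C2 and C7. C7 is a methylene end, and C2 carries the allyl group. The double bond inside the allyl group is drawn alike on both sides.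

Now the right side. The product as drawn holds a five-membered ring with two neighbouring nitrogens in it. The allyl group stays on C2, N5 keeps its methyl group and N1 keeps the ester group. Two bonds form, C6-C2 and N1-C7. C6-N5 drops to a single bond, and C2-C7 drops to a single bond. Both formal charges are gone on this side. The transition state on this path has the exo shape, with allyl as the reference group.

Two conventions go on the board. What follows is electronic energy at B3LYP-D3(BJ)/def2-SVP in the gas phase, with each barrier counted from the complex of the two partners, wherever nothing else is named. Bond orders are Wiberg bond orders in the IAO basis.

Our eyes go to the pair C6 and C2 and to the pair N1 and C7, the atoms of the two new bonds. 27% into the stretch of the path in which the bonds change, the electronic energy at B3LYP-D3(BJ)/def2-SVP in the gas phase stands at 8.9 kcal/mol above the complex of the two partners; C6-C2 is 2.41 Å long (bond order 0.18), N1-C7 is 2.49 Å long (0.13).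

Where does the transition state lie on this stretch? 44% of the stretch of the path in which the bonds change lies before the transition state.

How far have the two new bonds come there? The two forming bonds have made 33% of their change in bond order at the transition state, on average: by that measure (under 40% early, over 60% late) it is early; where it lies on the way, in per cent of the stretch, is another measure.

And how high is the saddle point? The calculation gives an 11.3 kcal/mol barrier at B3LYP-D3(BJ)/def2-SVP in the gas phase, in electronic energy, above the complex of the two partners. Beside it stands a 14.0 kcal/mol barrier at ωB97M-V/def2-TZVP//B3LYP-D3(BJ)/def2-SVP in the gas phase, in electronic energy, above the complex of the two partners. The path runs in one stage.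

Past the saddle point we return to C6 and C2, and to N1 and C7. 98% into the stretch of the path in which the bonds change, the electronic energy at B3LYP-D3(BJ)/def2-SVP in the gas phase stands at 23.5 kcal/mol below the complex of the two partners; C6-C2 is 1.59 Å long (bond order 0.95), N1-C7 is 1.64 Å long (0.88).

The point at 98% of that stretch is not the path's end: its energy stands 15.6 kcal/mol above the minimum at the product end of the path. The step as a whole comes with a reaction energy of -39.1 kcal/mol at B3LYP-D3(BJ)/def2-SVP in the gas phase, in electronic energy, between the minima at the two ends of the path.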